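`CC[O:9][C:7]1(CC(C)C)[N:3]=[N:8]1`

The bonds at stake are C7-N3 and C7-N8 in `CC[O:9][C:7]1(CC(C)C)[N:3]=[N:8]1>>CC[O:9][C:7]CC(C)C.[N:3]#[N:8]`. The step drawn here, read from left to right, is a loss of dinitrogen from a diazirine to a carbene. The reactant is one molecule built on a three-membered ring of C7, N3 and N8. N3 and N8 are joined to each other by a double bond, and each is joined to C7 by a single bond. Neither nitrogen carries any other group, and no atom in the molecule bears a formal charge. C7 is the ring's one carbon and it carries no hydrogen. Its two bonds outside the ring go to O9, the oxygen of an ethoxy group, and to the methylene end of an isobutyl group, whose next carbon bears two methyl groups. In the step, C7-N3 and C7-N8 both break, and no bond forms between atoms that were apart. N3-N8 rises to a triple bond, and that pair of atoms stands as a free molecule of dinitrogen. C7 now bears two bonds, one to O9 and one to the methylene end, and it is the carbene carbon of the second product, with no formal charge drawn on it. Measured from the reactant at its lowest located minimum, the two barriers share one level, B3LYP-D3(BJ)/def2-SVP, which also gave geometries and harmonic frequencies; the gas counts as ideal, 1 atm, 298.15 K; in this class one molecule passes through the saddle point. The Gibbs free energy of activation is the electronic barrier plus the changes in zero-point energy and thermal enthalpy, plus the entropy term, which is minus the temperature times the change in entropy. This step has an electronic barrier of 27.3 kcal/mol; in free energy it stands at 25.4 kcal/mol: a correction of -1.9 kcal/mol. With 106 of the class's steps counted the median correction is -2.3 kcal/mol; four in five range from -3.0 kcal/mol to -1.3 kcal/mol; the step told here lies inside that range. An estimate for a further step of the class: its electronic barrier with 2.3 kcal/mol taken off, give or take 1.0 kcal/mol; at least four counted steps in five bear that out. The rule's answer for this step is 25.0 kcal/mol, the calculated barrier 25.4 kcal/mol; they part by 0.4 kcal/mol: inside the margin.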